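Which barrier is the lower one when the ketene `CC=C=O` meets the aldehyde `CCC=O`, the one leading to the trans lactone or the one leading to the cis lactone?

Start with the drawn structures. In the ketene `C[CH:3]=[C:4]=O`, C3 carries a methyl group and one hydrogen. C4 is doubly bonded to C3 and to the terminal oxygen. In the aldehyde `CC[CH:8]=[O:6]`, C8 carries an ethyl group and one hydrogen and is doubly bonded to O6. The reaction is `C[CH:3]=[C:4]=O.CC[CH:8]=[O:6]>>CC[C@H:8]1[C@H:3](C)[C:4](=O)[O:6]1`. Two bonds form, C3-C8 and C4-O6, and C3-C4 and C8-O6 each drop to a single bond. The methyl group and the ethyl group stand on the two carbons that the new carbon-carbon bond will join. The product holds a four-membered ring.

Both paths make and change exactly these bonds. The fork lies in the stereochemistry alone: the trans lactone path ends at `CC[C@@H:8]1[O:6][C:4](=O)[C@H:3]1C` and the cis lactone path ends at `CC[C@H:8]1[O:6][C:4](=O)[C@H:3]1C`. The two drawings differ in the configuration at C8 alone.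

What would one expect from these structures? The forecaster pictured the aldehyde lying roughly perpendicular to the ketene, with O6 reaching toward C4 and C8 settling above C3. In that crossed approach the methyl on C3 should point away from the aldehyde plane, and the ethyl on C8 should be pushed outward. The forecaster inferred that both groups would end up on the same face of the ring once it closes. The forecaster reasoned that the trans arrangement would require the ethyl to sit over the methyl during the approach, or the methyl to rotate into the occupied region. It judged that this would cost more than the trans product could gain from having the groups apart. The forecaster expected that the cis lactone path would have the lower barrier.

Energies are given in electronic energy at ωB97M-V/def2-TZVP//B3LYP-D3(BJ)/def2-SVP in the gas phase, unless something else is named, and a barrier is counted from the separated molecules. On the two barriers, the blind forecast that the cis lactone path would have the lower barrier does not hold: the barrier in electronic energy above the separated molecules at ωB97M-V/def2-TZVP//B3LYP-D3(BJ)/def2-SVP in the gas phase on the trans lactone path, 23.1 kcal/mol, and that on the cis lactone path, 23.8 kcal/mol, are about the same.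

How is each transition state built? The bond orders are of Wiberg's kind, in the IAO basis, at B3LYP-D3(BJ)/def2-SVP. Take the distances of the two new bonds. The optimised structure shows 2.41 Å for C3-C8 and 1.71 Å for C4-O6 at the transition state of the trans lactone path. The progress of these bonds comes next: on average the two forming bonds stand at 39% of their change in bond order. Turning to the other route, the saddle point shows 2.34 Å for C3-C8 and 1.77 Å for C4-O6 at the transition state of the cis lactone path. On the same measure, on average the two forming bonds stand at 36% of their change in bond order.

The two paths can now stand side by side. The barrier in electronic energy above the separated molecules at ωB97M-V/def2-TZVP//B3LYP-D3(BJ)/def2-SVP in the gas phase of the cis lactone path and that of the trans lactone path lie 0.7 kcal/mol apart, which counts as about the same. For the verdict, the trans lactone path and the cis lactone path lie too close to name a winner.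

What sets the two transition states apart? For the carbon-carbon contact, C3-C8 at the transition state of the cis lactone path, 2.34 Å, is shorter than that bond at the transition state of the trans lactone path, 2.41 Å. On the carbon-oxygen side, C4-O6 at the transition state of the cis lactone path, 1.77 Å, is longer than that bond at the transition state of the trans lactone path, 1.71 Å. The mean progress of the two bonds has its own comparison: the mean share of their change in bond order that the two forming bonds have made at the transition state of the trans lactone path, 39%, and that at the transition state of the cis lactone path, 36%, are about the same. For the balance between the two new bonds, the synchronicity at the transition state of the trans lactone path, 0.77, is smaller than that at the transition state of the cis lactone path, 0.84. As for the position on the path, the transition state is early in both paths.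

For the products, the reaction energy in electronic energy between the separate, relaxed molecules of the two sides at ωB97M-V/def2-TZVP//B3LYP-D3(BJ)/def2-SVP in the gas phase on the trans lactone path, -34.4 kcal/mol, and that on the cis lactone path, -33.6 kcal/mol, are about the same. The geometry's own level offers one more look at the barriers: the barrier in electronic energy above the separated molecules at B3LYP-D3(BJ)/def2-SVP in the gas phase on the trans lactone path, 19.3 kcal/mol, and that on the cis lactone path, 20.3 kcal/mol, are about the same.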